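`CC(=O)OC[C:6]1=[CH:5][C@H:8](C)[S:2](=O)(=O)[CH2:4]1>>CC(=O)OC[C:6](/[CH:5]=[CH:8]/C)=[CH2:4].O=[S:2]=O`

`C[C@H:8]1[CH:5]=[C:6](c2ccc(F)cc2)[CH2:4][S:2]1(=O)=O>>C/[CH:8]=[CH:5]/[C:6](c1ccc(F)cc1)=[CH2:4].O=[S:2]=O`

The two reactions shown share their class: either one, taken from left to right as drawn, is a cheletropic loss of sulfur dioxide from a 3-sulfolene to a diene.

The acetoxymethyl member and the 4-fluorophenyl member differ at one place: the group on C6. On the left-hand side of each stands one molecule, a five-membered ring of C6, C5, C8, S2 and C4, with two oxygens on S2, a methyl group on C8 and a double bond between C5 and C6. On the right-hand side stand two molecules: an open-chain diene, and sulfur dioxide, which holds S2 and its two oxygens. Two bonds break, the same in both members: C8-S2 and C4-S2. The ring is gone with them, and C8, a stereocentre on the left-hand side, is an alkene carbon on the right-hand side, its methyl group trans across the double bond to C6. The right-hand side joins no pair of atoms that stands unjoined on the left-hand side. Among the carbons, C8-C5 rises to a double bond, C6-C4 rises to a double bond, and C5-C6 drops to a single bond. In the acetoxymethyl member, C6 carries a methylene carbon bearing the ester oxygen; in the 4-fluorophenyl member, C6 carries a benzene ring directly, with the fluorine para to the point of attachment. On both sides the changed group stands on C6, an atom of two bonds that change, and next to C4, which loses S2.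

The four numbers rest on the structures optimised at B3LYP-D3(BJ)/def2-SVP; the four reaction energies are electronic energies, computed for the gas phase; which member has the lower, that is the more negative, reaction energy is said only for differences above 1.0 kcal/mol; for both members the reaction energy is taken between the separate, relaxed molecules of the two sides, right-hand side less left-hand side.

The acetoxymethyl member's reaction energy at B3LYP/def2-SVP amounts to 1.0 kcal/mol, the 4-fluorophenyl member's to 2.7 kcal/mol: the acetoxymethyl member is lower in reaction energy by 1.7 kcal/mol.

For the reaction energy at B3LYP-D3(BJ)/def2-SVP the calculation returns 8.8 kcal/mol for the acetoxymethyl member and 10.2 kcal/mol for the 4-fluorophenyl member; the difference comes to 1.4 kcal/mol, and the lower value belongs to the acetoxymethyl member.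

The 4-fluorophenyl member's reaction energy less the acetoxymethyl member's equals the energy of an exchange on paper, in which the 4-fluorophenyl member's reaction runs forwards and the acetoxymethyl member's backwards.

Between B3LYP/def2-SVP and B3LYP-D3(BJ)/def2-SVP the shifts in reaction energy are +7.8 kcal/mol for the acetoxymethyl member, +7.5 kcal/mol for the 4-fluorophenyl member; the difference between the two changes by 0.3 kcal/mol, from +1.7 kcal/mol to +1.4 kcal/mol.

For 397 pairs from 293 reactions of the class, by size, reaction energies shift by 7.8 kcal/mol in the median and differences change by 0.3 kcal/mol; eight in ten differences change by no more than 0.9 kcal/mol; ranking is possible at B3LYP/def2-SVP for 300 pairs: at B3LYP-D3(BJ)/def2-SVP the ranking comes out the same in 284, opposite in none, too close to call in 16; this pair is part of that count.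

On a further pair from this class, no correction is applied: the difference at B3LYP/def2-SVP is taken over at B3LYP-D3(BJ)/def2-SVP, and eight times out of ten that misses by 0.9 kcal/mol or less; the lower member stays the lower in 284 of 300 pairs that can be ranked; one reaction energy alone shifts by 7.8 kcal/mol in the median, at least double the 0.3 kcal/mol of a difference; agreement between the two settings is counted; the accuracy of either level is a separate matter.

For this pair the rule is off by 0.3 kcal/mol, a miss within the 0.9 kcal/mol that covers eight pairs in ten; at B3LYP/def2-SVP as at B3LYP-D3(BJ)/def2-SVP, the lower reaction energy belongs to the acetoxymethyl member.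

How often such an estimate holds was counted on some computed cases of the class; for further cases it may hold less often.

With the geometries unchanged, a better level, ωB97M-V/def2-TZVP, gives reaction energies of +17.7 kcal/mol for the acetoxymethyl member and +18.2 kcal/mol for the 4-fluorophenyl member.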